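What bonds change when this sulfur ylide comes apart, and what do the structures tell me?

Let us begin with the groups around the reacting atoms in the drawing: `C[C:2](C)([S@@+:8](c1ccc(Cl)cc1)[CH2-:7])[CH3:9]>>Clc1ccc([S:8][CH3:7])cc1.C[C:2](C)=[CH2:9]`. The step drawn here, read from left to right, is an alpha',beta elimination of a free sulfonium ylide over five centres, the ylide carbon taking the beta hydrogen, giving an alkene and a sulfide.

In the reactant, S8 carries a formal positive charge and three groups. One is C7, a methylene carbon with a formal negative charge. Another is a para-chlorophenyl ring, its chlorine opposite the sulfur. The third is a tert-butyl group, joined to S8 through its central carbon C2. C2 bears two methyl groups and C9, a third methyl carbon, and H9 is one of the three hydrogens on C9. H9 passes from C9 to C7: the H9-C9 bond breaks and the H9-C7 bond forms. The C2-S8 bond breaks too, and C9-C2 rises to a double bond. Two molecules stand on the right. One is the sulfide, in which S8 is formally neutral and C7 is a methyl carbon holding the former H9. The other is the alkene, with C9 as its methylene end and two methyl groups on C2.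

The structures are the gas-phase ones throughout, and a solvent model is laid on them in single-point calculations; the barriers told here are electronic energies, all at B3LYP-D3(BJ)/def2-SVP; the zero of every barrier is the reactant at its lowest located minimum. For this step a barrier of 9.4 kcal/mol in the gas phase stands beside one of 10.5 kcal/mol in a conductor-like polarizable continuum model of acetonitrile: the change of medium shifts the barrier by +1.1 kcal/mol. Across the 62 steps counted in this class, this change of medium moves the barrier by +1.2 kcal/mol in the median; +0.3 kcal/mol to +2.2 kcal/mol covers eight of ten steps; this step belongs to those counted and lies within that span. Should a further step of the class come up, the estimate of the barrier in the conductor-like model of acetonitrile is the value in the gas phase plus 1.2 kcal/mol, plus or minus 1.0 kcal/mol (so far does the span reach from its median); no error of a continuum model is in that margin, only the spread of the shift; the margin of this class is larger than half of its median shift (1.0 kcal/mol against 1.2 kcal/mol): in eight of ten counted steps the barrier shifts the same way, by +0.3 kcal/mol at one end and +2.2 kcal/mol at the other, so the class gives the direction and not the size. This step's barrier by the rule is 9.4 kcal/mol plus 1.2 kcal/mol, which is 10.6 kcal/mol; the barrier computed in the conductor-like model of acetonitrile is 10.5 kcal/mol; the gap, 0.1 kcal/mol, lies inside the margin; the barrier in the gas phase, left as it is, lies 1.1 kcal/mol from the value computed in the conductor-like model of acetonitrile. On the same geometries the more reliable ωB97M-V/def2-TZVP gives this step a gas-phase barrier of 19.1 kcal/mol.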